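I start with the drawing: `O=[N+]([O-])c1ccc([S-:8])cc1.C=C[CH2:5][Br:7]>>C=C[CH2:5][S:8]c1ccc([N+](=O)[O-])cc1.[Br-:7]`. S8 carries the negative charge and sits on a benzene ring. A nitro group stands on that ring, para to S8. C5 is a methylene carbon. It carries Br7 on one side and a carbon-carbon double bond on the other. On the right, bromide stands alone as an anion, and S8 sits on C5.

The step drawn here, read from left to right, is a bimolecular nucleophilic substitution of an alkyl halide by an anion. Partner A is `O=[N+]([O-])c1ccc([S-:8])cc1`, which bears S8, and partner B is `C=C[CH2:5][Br:7]`, which bears C5 and Br7.

I write down what has to change. S8-C5 forms. C5-Br7 breaks. That makes two bonds to follow.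

What would the structures alone suggest? The forecaster reasoned that the nitro group would draw electron density from the sulfur through the ring and raise the barrier somewhat. It reasoned that the double bond next to C5 would lower the barrier. The forecaster judged bromide a good leaving group. The forecaster pictured sulfur as a large atom and expected S8-C5 to stay stretched beyond a normal single bond. The forecaster expected C5-Br7 to be elongated from its normal length as well. The forecaster reasoned that the soft sulfur would form its bond late and that bromide would leave early. C5-Br7 should then stand further along toward its product state than S8-C5.

Now I go to the transition state. How long are the two bonds there? The optimised structure has S8-C5 at 2.81 Å and C5-Br7 at 2.50 Å at the transition state. For scale, the ends of the path give C5-Br7 measuring 2.02 Å at the reactant end of the path and S8-C5 measuring 1.84 Å at the product end of the path. On the sulfur side: the blind forecast of 2.45 Å for S8-C5 at the transition state turned out 0.36 Å too short. The forecast of 2.40 Å for C5-Br7 turned out 0.10 Å too short, which counts as a hit.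

What motion crosses this point? I find a single imaginary frequency of 283i cm-1. Of the stretching of the two forming and breaking bonds in the imaginary mode, S8-C5 makes up 50%.

How far has each bond come? I need a yardstick. By bond order is meant the Wiberg bond order in the IAO basis, by charge the IAO charge, at B3LYP-D3(BJ)/ma-def2-SVP (with p functions on hydrogen). The calculation has S8-C5 with a bond order of 0.21 at the transition state and C5-Br7 with a bond order of 0.45. S8-C5 stands at 21% of its change in bond order, and C5-Br7 stands at 51% of its change in bond order. The blind forecast that C5-Br7 would be further along than S8-C5 at the transition state holds: at the transition state, S8-C5 is less advanced than C5-Br7. I place the point on the path next: the transition state is early, and the path has a single stage.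

Which partner gives electrons? Partner A has given up 0.26 e of charge at the transition state, and partner B has taken up 0.26 e of charge at the transition state. Where does that charge land? I compare -0.17 e on Br7 at the reactant end of the path with -0.60 e on Br7 at the transition state. Now the frontier orbitals. The gap from the HOMO of partner A to the LUMO of partner B at B3LYP-D3(BJ)/ma-def2-SVP (with p functions on hydrogen), 4.1 eV, is smaller than the gap from the HOMO of partner B to the LUMO of partner A at B3LYP-D3(BJ)/ma-def2-SVP (with p functions on hydrogen), 4.8 eV.

Next comes the height of the climb. Energies are given in electronic energy at PBE0-D3(BJ)/def2-TZVP//B3LYP-D3(BJ)/ma-def2-SVP (with p functions on hydrogen) in a conductor-like polarizable continuum model of acetonitrile and a barrier is counted from the separated molecules, unless something else is named; the geometries were optimised in that medium too. The calculation gives a 7.0 kcal/mol barrier in electronic energy above the separated molecules at PBE0-D3(BJ)/def2-TZVP//B3LYP-D3(BJ)/ma-def2-SVP (with p functions on hydrogen) in a conductor-like polarizable continuum model of acetonitrile. The blind forecast of 11.0 kcal/mol for the barrier in electronic energy above the separated molecules at PBE0-D3(BJ)/def2-TZVP//B3LYP-D3(BJ)/ma-def2-SVP (with p functions on hydrogen) in a conductor-like polarizable continuum model of acetonitrile turned out 4.0 kcal/mol too high.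

What does it cost to bend each partner into shape, and what comes back once they meet? The 0.2 kcal/mol of electronic energy to distort partner A, the 11.8 kcal/mol of electronic energy to distort partner B and the electronic interaction energy of -9.1 kcal/mol between them add up to the barrier of 2.9 kcal/mol in electronic energy above the separated molecules at B3LYP-D3(BJ)/ma-def2-SVP (with p functions on hydrogen) in a conductor-like polarizable continuum model of acetonitrile.

Where does the step end? It closes with a reaction energy that comes to -25.5 kcal/mol in electronic energy between the separate, relaxed molecules of the two sides at PBE0-D3(BJ)/def2-TZVP//B3LYP-D3(BJ)/ma-def2-SVP (with p functions on hydrogen) in a conductor-like polarizable continuum model of acetonitrile.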